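The forecaster thought first of a shift of nitrogen from one carbon to its neighbour, with a ring growing as it goes. The structures allow that reading. In the reactant `C[C:4]1(C)[O:9][C:1]12NC[NH:3]2`, C1 is a spiro carbon: it belongs to a three-membered ring with C4 and O9 and to a four-membered ring that contains N3 and a second nitrogen. C4 carries two methyl groups. In the product `C[C:4]1(C)[NH:3]CN[C:1]1=[O:9]`, one five-membered ring remains, in which N3 is bonded to C4 and C1 carries O9 as a carbonyl oxygen. On the way C4-N3 forms, C4-O9 breaks and N3-C1 breaks.

The forecaster reasoned that O9 would leave C4 while the two methyl groups steadied a developing positive character there. It pictured the lone pair of N3 moving in on C4, so that nitrogen would bridge C1 and C4 at the transition state. The negative character growing on O9 was expected to be relieved as the carbonyl group took shape at C1, and the other nitrogen on C1 was expected to help by donation. The forecaster argued that every one of these changes would be eased in this way, and that the cost should lie chiefly in the opening stretch of the oxirane bond. From the bridged picture it expected the new bond to nitrogen to be still long at the transition state, and it expected the old bond to nitrogen to be stretched beyond an ordinary single bond yet still there. The forecaster thought that the large energy release might push the transition state toward the reactant side, but it judged that the need to open the oxirane bond would balance this, and it guessed a central transition state.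

The geometry comes first. At the saddle point the reacting atoms form a ring of four atoms, and the optimised structure has a single imaginary frequency of 343i cm-1. For the bond that forms, the product end shows a C4-N3 distance of 1.48 Å at the product end of the path, and the saddle point shows a C4-N3 distance of 2.24 Å at the transition state. The forecast of 2.05 Å for C4-N3 came out 0.19 Å too short. The bond from nitrogen to the spiro carbon starts from an N3-C1 distance of 1.45 Å at the reactant end of the path and reaches an N3-C1 distance of 1.56 Å at the transition state. On this length, the forecast of 1.70 Å for N3-C1 came out 0.14 Å too long, which counts as a hit. The oxirane bond goes from a C4-O9 distance of 1.48 Å at the reactant end of the path to a C4-O9 distance of 2.31 Å at the transition state.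

How far has each bond come? A convention is needed here: the bond orders are of Wiberg's kind, in the IAO basis and the charges are IAO charges, at B3LYP-D3(BJ)/def2-SVP. By this count C4-O9 stands at 81% of its change in bond order at the transition state, while C4-N3 stands at 26% of its change in bond order and N3-C1 stands at 25% of its change in bond order. The carbonyl bond in the making has a bond order of 1.34 for C1-O9. The oxygen atom goes from a charge of -0.45 e on O9 at the reactant end of the path to a charge of -0.63 e on O9 at the transition state, and the carbon atom it leaves from a charge of 0.19 e on C4 at the reactant end of the path to a charge of 0.25 e on C4 at the transition state. On average the three forming and breaking bonds stand at 44% of their change in bond order. As to where the saddle point lies between the two ends, the blind forecast that the transition state would be central holds: this is a central transition state.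

The energies remain, and their convention is this: what follows is electronic energy at M06-2X/def2-TZVP on geometries from B3LYP-D3(BJ)/def2-SVP in the gas phase wherever nothing else is named, with each barrier counted from the minimum at the reactant end of the path. The calculation finds a reaction energy in electronic energy between the minima at the two ends of the path at M06-2X/def2-TZVP//B3LYP-D3(BJ)/def2-SVP in the gas phase that comes to -51.3 kcal/mol. Two other functionals were applied to the same structures; one yields a barrier in electronic energy above the minimum at the reactant end of the path at B3LYP-D3(BJ)/def2-SVP in the gas phase that comes to 40.8 kcal/mol. The other yields a barrier in electronic energy above the minimum at the reactant end of the path at ωB97M-V/def2-TZVP//B3LYP-D3(BJ)/def2-SVP in the gas phase that comes to 44.7 kcal/mol. The reference level of this discussion returns a barrier in electronic energy above the minimum at the reactant end of the path at M06-2X/def2-TZVP//B3LYP-D3(BJ)/def2-SVP in the gas phase that comes to 47.9 kcal/mol. Against that figure, the blind forecast of 24.0 kcal/mol for the barrier in electronic energy above the minimum at the reactant end of the path at M06-2X/def2-TZVP//B3LYP-D3(BJ)/def2-SVP in the gas phase came out 23.9 kcal/mol too low.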